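The forecaster had the structures, the bonds that change, the level, the medium and the question put, and it had no number from the calculation. The reaction as drawn is `[CH:1]#[N+:3][NH-:5].Brc1ccc(C[C:7]#[CH:6])cc1>>Brc1ccc(C[c:7]2[nH:5][n:3][cH:1][cH:6]2)cc1`. As drawn, from left to right, this step is a 1,3-dipolar cycloaddition of a nitrile imine to an alkyne. Partner A is `[CH:1]#[N+:3][NH-:5]`, which bears C1, N3 and N5, and partner B is `[CH:6]#[C:7]Cc1ccc(Br)cc1`, which bears C6 and C7.

In partner A, a chain of three heavy atoms runs from C1 through N3 to N5, with a formal positive charge on N3 and a formal negative charge on N5, and each end of the chain carries a hydrogen. In partner B, a terminal triple bond joins C6, which bears a hydrogen, to C7, and C7 is tied through a methylene group to a para-bromophenyl ring. Two bonds must form, C1-C6 and N5-C7, and they close a ring of five atoms in the product, in which N3 stays joined to N5 and C6 stays joined to C7.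

The forecaster pictured partner A as a high-energy dipole with frontier orbitals close to those of a simple alkyne. The forecaster judged that the methylene group would insulate the bromophenyl ring from the triple bond. It reasoned from this that the barrier should be low. The forecaster expected the two forming bonds to differ in length. It reasoned that a forming nitrogen-carbon bond in a dipolar transition state should be the longer partner, which would put N5-C7 above C1-C6. The forecaster expected a very exothermic step. It reasoned that a low barrier and such an outcome should give a transition state close to the reactants, early on the path, with both forming bonds still long.

The calculation takes up these points in turn. Unless something else is named, barriers are counted from the separated molecules and given in enthalpy, in the gas phase, at ωB97M-V/def2-TZVP//B3LYP-D3(BJ)/def2-SVP. The barrier can first be taken apart into its components. Deforming the partners to their geometries at the transition state comes at a price, and the electronic distortion energy of partner B at B3LYP-D3(BJ)/def2-SVP in the gas phase, 5.5 kcal/mol, is smaller than that of partner A, 10.6 kcal/mol. Against this price stands an electronic interaction energy of -11.9 kcal/mol between the two distorted partners at the transition state at B3LYP-D3(BJ)/def2-SVP in the gas phase. The 10.6 kcal/mol of electronic energy to distort partner A, the 5.5 kcal/mol of electronic energy to distort partner B and the electronic interaction energy of -11.9 kcal/mol between them add up to the barrier of 4.2 kcal/mol in electronic energy above the separated molecules at B3LYP-D3(BJ)/def2-SVP in the gas phase. For the quantity at issue, the calculation has an 8.3 kcal/mol barrier above the separated molecules, in enthalpy at ωB97M-V/def2-TZVP//B3LYP-D3(BJ)/def2-SVP in the gas phase. The blind forecast of 10.5 kcal/mol for the barrier in enthalpy above the separated molecules at ωB97M-V/def2-TZVP//B3LYP-D3(BJ)/def2-SVP in the gas phase turned out 2.2 kcal/mol too high.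

Next comes the geometry of the saddle point. The optimised structure has C1-C6 measuring 2.30 Å at the transition state. The forecast of 2.25 Å for C1-C6 turned out 0.05 Å too short, which counts as a hit. The partner bond across the ring shows N5-C7 measuring 2.45 Å. The forecast of 2.40 Å for N5-C7 turned out 0.05 Å too short, which counts as a hit. For scale, the finished ring has C1-C6 measuring 1.42 Å at the product end of the path and N5-C7 measuring 1.36 Å.

Bond orders are Wiberg bond orders in the IAO basis and charges are IAO charges, at B3LYP-D3(BJ)/def2-SVP. The new bonds carry a C1-C6 bond order of 0.25 at the transition state and an N5-C7 bond order of 0.18. Inside the partners, the same geometry has an N3-N5 bond order of 1.50, a C1-N3 bond order of 2.12 and a C6-C7 bond order of 2.63. Between the partners, partner A has given up 0.03 e of charge at the transition state and partner B has taken up 0.03 e of charge at the transition state. Set against the whole path, C1-C6 has made 18% of its change in bond order at the transition state, and N5-C7 has made 14% of its change in bond order. On average the two forming bonds stand at 16% of their change in bond order. At the transition state, C1-C6 and N5-C7 are about equally far along. Along the path the bonds change in one stage. The blind forecast that the transition state would be early holds: the transition state is early.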